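The starting molecule is a small propargylic alcohol: one carbon carries a hydroxyl group, a cyano group, a hydrogen and a terminal ethynyl group. The product is an allene with the cyano group at one end and the hydroxyl group at the other. The whole step is `N#C[C@H:9]([C:2]#[CH:8])[OH:5]>>N#C[CH:9]=[C:2]=[CH:8][OH:5]`. The new bond O5-C8 forms and the old bond O5-C9 breaks, and the reacting atoms make a ring of four atoms at the transition state.

The Wiberg bond orders (IAO basis, at B3LYP-D3(BJ)/def2-SVP) of the bonds that change, each at the reactant end of the path, at the transition state and at the product end: O5-C8 0.03, 0.60, 1.08; O5-C9 0.98, 0.60, 0.02; C2-C8 2.88, 2.09, 1.83; C9-C2 1.02, 1.18, 1.86.

The synchronicity at the transition state is 0.85: it is counted only over the bonds that form or break (O5-C8 and O5-C9), not over those that only change their order, and 1 would mean that all of them have gone through the same share of their change in bond order.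

In e, and once more in the order reactant end of the path, transition state, product end, the labelled atoms bear these IAO charges, at B3LYP-D3(BJ)/def2-SVP: C8 -0.18, -0.03, 0.05; C2 -0.05, -0.28, -0.02; C9 0.07, 0.09, -0.19; O5 -0.50, -0.45, -0.45.

C2 is the inner carbon of the ethynyl group, joined to the carbinol carbon C9 on one side and to the terminal carbon C8 on the other; in the product it is the central carbon of the allene. For this atom the calculation finds that C2 is more negative at the transition state than at either end of the path: by 0.23 e than at the reactant end, by 0.26 e than at the product end.

C8 is the terminal alkyne carbon, the one that bears the acetylenic hydrogen and ends up carrying the hydroxyl group. In the computed charges, on the way to the transition state C8 has become more positive by 0.15 e: the largest such shift among the labelled atoms.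

Added up over the changing bonds that end at one atom, the Wiberg orders at the reactant end of the path, at the transition state and at the product end come to: C2 (C2-C8 and C9-C2): 3.90, 3.27, 3.69, lowest at the transition state; C8 (O5-C8 and C2-C8): 2.91, 2.69, 2.91, lowest at the transition state.

Lowest at the transition state, by 0.10 or more against both ends, in 95, neither lowest nor highest by that much in 5, highest in 0: that is how the sum of the orders of an atom's changing bonds stands in every 100 labelled atoms, in the steps computed for this set as this one was, that have two or more such bonds and are more negative at the transition state than at either end of the path; C2 is among the 95 with the lowest sum at the transition state.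

For moving the hydroxyl oxygen O5 across the three-carbon chain through that four-membered ring, the calculation gives a 68.2 kcal/mol barrier in electronic energy above the minimum at the reactant end of the path at ωB97M-V/def2-TZVP//B3LYP-D3(BJ)/def2-SVP in the gas phase.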